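`[cH:5]1[cH:4][n:10][n:2][cH:6][n:11]1.CC(=O)[C:3](C)=[CH2:8]>>CC(=O)[C@@:3]1(C)[C@@H:4]2[CH:5]=[N:11][C@@H:6]([N:2]=[N:10]2)[CH2:8]1`

`[cH:5]1[cH:4][n:10][n:2][cH:6][n:11]1.C[C:3](CO)=[CH2:8]>>C[C@@:3]1(CO)[C@H:4]2[CH:5]=[N:11][C@H:6]([N:2]=[N:10]2)[CH2:8]1`

Taken from left to right as drawn, each of the two reactions is a Diels-Alder reaction of an azine with an alkene or allene.

The left-hand side of both the acetyl member and the hydroxymethyl member holds the same azine, a ring of six atoms running C5, C4, N10, N2, C6, N11 and closing back on C5, with three nitrogen atoms and one hydrogen on each of the carbons C4, C5 and C6. Beside it stands an alkene with the double bond C3-C8, in which C8 carries two hydrogens and C3 a methyl group. The right-hand side of each reaction is one bicyclic molecule, with C4 and C6 as bridgeheads joined by three bridges of two atoms each: C5 and N11, N10 and N2, C3 and C8. Two bonds form, C4-C3 and C6-C8. C3-C8 drops to a single bond. In the former azine ring, C5-N11 and N10-N2 are double bonds on the right-hand side, while C5-C4, C4-N10, N2-C6 and C6-N11 are single bonds. The one group that is changed stands on C3: an acetyl group in the acetyl member, a hydroxymethyl group in the hydroxymethyl member. On both sides of each reaction it is bonded directly to C3, an atom whose bonds change, through its carbonyl carbon in the acetyl member and through its methylene carbon in the hydroxymethyl member.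

For both members the reaction energy is taken between the separate, relaxed molecules of the two sides, right-hand side less left-hand side; the four numbers rest on the structures optimised in the gas phase; a difference of 1.0 kcal/mol or less is too close to call; above that, the lower reaction energy is the more negative or less positive one; the level B3LYP-D3(BJ)/def2-SVP and electronic energy are common to the four reaction energies. The reaction energies in the gas phase are -11.9 kcal/mol (the acetyl member) and -16.8 kcal/mol (the hydroxymethyl member); the difference comes to 4.9 kcal/mol, and the lower value belongs to the hydroxymethyl member. The acetyl member's reaction energy in a conductor-like polarizable continuum model of acetonitrile amounts to -10.5 kcal/mol, the hydroxymethyl member's to -14.1 kcal/mol: the hydroxymethyl member is lower in reaction energy by 3.6 kcal/mol. The hydroxymethyl member's reaction energy less the acetyl member's equals the energy of an exchange on paper, in which the hydroxymethyl member's reaction runs forwards and the acetyl member's backwards. From the gas phase to the conductor-like model of acetonitrile, +1.4 kcal/mol is the shift of the acetyl member's reaction energy and +2.7 kcal/mol that of the hydroxymethyl member's; the difference between the two changes by 1.3 kcal/mol, from -4.9 kcal/mol to -3.6 kcal/mol. For 319 counted pairs from 277 reactions of the class, by size, reaction energies shift by 1.5 kcal/mol in the median and differences change by 0.7 kcal/mol; eight in ten differences change by no more than 1.3 kcal/mol; a lower member is named in the gas phase in 233 pairs; in the conductor-like model of acetonitrile that member stays lower in 207, gives way in none, and the call is too close in 26; the pairs counted for the class include this pair. In the case of one more pair from this class, take the difference in the conductor-like model of acetonitrile to be its value in the gas phase: within 1.3 kcal/mol of that value eight times out of ten; of the 233 ranked pairs the ranking survives in 207; single reaction energies are shifted at least twice as much, 1.5 kcal/mol against 0.7 kcal/mol in the median; the accuracy of the continuum model is not what these counts test. In this pair the difference changes by 1.3 kcal/mol, within the rule's 1.3 kcal/mol; the hydroxymethyl member stays the lower member, in the gas phase and in the conductor-like model of acetonitrile.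

How often such an estimate holds was counted on some computed cases of the class; for further cases it may hold less often.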